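`N#C[C:4]1=[CH:2][CH:3]=[CH:1]C1.N#C[C:9]#[CH:7]`

A cyano group sits directly on C4 of the five-membered ring in `N#C[C:4]1=[CH:2][CH:3]=[CH:1]C1`, and a second cyano group sits on C9 of the alkyne `N#C[C:9]#[CH:7]`. C1, the other end of the ring's diene, and C7, the other alkyne carbon, each carry one hydrogen. A methylene carbon stands between C1 and C4 in the ring. The reaction as drawn is `N#C[C:4]1=[CH:2][CH:3]=[CH:1]C1.N#C[C:9]#[CH:7]>>N#C[C@:4]12C[C@H:1]([CH:3]=[CH:2]1)[CH:7]=[C:9]2C#N`. The step drawn here, read from left to right, is a Diels-Alder reaction with an alkyne as the dienophile.

Which new bonds join the two molecules? Two bonds form, C4-C9 and C1-C7. Each joins one end of the diene to one alkyne carbon. The two carbons that carry cyano groups bond to each other, and so do the two ends that carry hydrogen.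

What becomes of the multiple bonds? In the diene, C4-C2 drops to a single bond and C3-C1 drops to a single bond. C2-C3, drawn single between them, rises to a double bond. C9-C7 is a triple bond in the alkyne and a double bond in the product.

Which atoms take part at the saddle point? There, C4, C9, C7, C1, C3 and C2 form a ring of six atoms.

What is new in the product? It is `N#C[C@:4]12C[C@H:1]([CH:3]=[CH:2]1)[CH:7]=[C:9]2C#N`, a bicyclic molecule in which the methylene carbon bridges C1 and C4. C4 now bears four carbon neighbours: its cyano carbon, the methylene carbon, C2 and C9. C1 bears one hydrogen besides the methylene carbon, C3 and C7.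

Counted from the separated molecules: electronic energies, gas phase, geometries from B3LYP-D3(BJ)/def2-SVP throughout. This step's barrier is 13.5 kcal/mol at B3LYP-D3(BJ)/def2-SVP and 16.6 kcal/mol at B3LYP-D3(BJ)/def2-TZVP: it moves by +3.1 kcal/mol. Over 78 steps of the class, computed alike, that change has a median of +2.5 kcal/mol; its middle eight tenths run from +1.6 kcal/mol to +3.1 kcal/mol: this step lies at the upper edge of that span. The barrier at B3LYP-D3(BJ)/def2-SVP with the class's median added came within 0.9 kcal/mol of the barrier at B3LYP-D3(BJ)/def2-TZVP in eight of ten or more of these steps: allow for as much on a next step of the class. This step's own sum, 16.0 kcal/mol, misses its barrier at B3LYP-D3(BJ)/def2-TZVP by 0.6 kcal/mol: within the allowance; taken as it is, the barrier at B3LYP-D3(BJ)/def2-SVP misses that at B3LYP-D3(BJ)/def2-TZVP by 3.1 kcal/mol; this step is itself among the 78 steps counted.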